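B: How high is the barrier for the step drawn here?

A: The reaction is `CC(C)(C)CN1C(=O)[C@H]2[C@@](c3ccc(N)cc3)(C1=O)[CH2:4]2.O=C1c2ccccc2C(=O)[N:1]1[O:3]>>CC(C)(C)CN1C(=O)[C@H]2[C@@](c3ccc(N)cc3)(C1=O)[CH:4]2.O=C1c2ccccc2C(=O)[N:1]1[OH:3]`. The reaction is a hydrogen atom transfer to the phthalimide N-oxyl radical.

B: Which bonds have to change?

A: The C4-H4 bond breaks and the H4-O3 bond forms. On the left of the drawing, O3 is a radical oxygen bonded to N1 alone. On the right, O3 carries the former H4, and C4 is the radical centre.

B: What surrounds C4?

A: The substrate holds a three-membered carbon ring that shares an edge with a five-membered ring. That five-membered ring has its nitrogen between two carbonyl groups. C4 is the carbon of the three-membered ring outside the shared edge. Each of its two ring neighbours bears a carbonyl carbon, and one of them also bears the aminophenyl group.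

B: And the other partner?

A: N1 stands between two carbonyl groups as well, and O3 sits on N1.

B: Where does H4 stand between C4 and O3 at the transition state?

A: The optimised structure shows H4-O3 of length 1.15 Å and C4-H4 at 1.39 Å in the transition state.

B: What are the reference lengths for those two bonds?

A: The intact bonds measure C4-H4 at 1.08 Å at the path's start and H4-O3 at 0.97 Å at the product end.

B: Does the neighbouring N1-O3 bond take part?

A: That bond shows N1-O3 at 1.25 Å at the start of the path, N1-O3 at 1.34 Å at the saddle and N1-O3 at 1.37 Å at the end of the path.

B: So how high is the step?

A: For the energies, gas-phase free energy (low modes after Grimme, 1 atm and 298 K) is meant, counted from the two partners' complex. The source of both geometries and energies is a neural network potential named OrbMol v2. The potential imitates ωB97M-V with def2-TZVPD. A small network trained on similar steps at the potential's target DFT level corrected the electronic energies. This step carries an activation barrier of 33.0 kcal/mol. The start is one located arrangement of the partners, in one conformer, which need not be the lowest.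

B: And the products against the reactants?

A: Between them the calculation places a 26.6 kcal/mol reaction energy between the two end minima, with the products still together as one complex. The correction enters the electronic energy only, and the thermal terms are the potential's own.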